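Two bonds have to be made between `COC(=O)[N:6]=[N+:7]=[N-:9]` and `COC(=O)O[CH:5]=[CH2:1]`, one from each end of the nitrogen chain N6, N7, N9 to a carbon of the alkene unit C5, C1, and no bond is drawn as breaking. On the way C5-C1 drops to a single bond, and N6-N7 drops to a single bond as well.

What has to be known before anything else is which atom is which. N6 carries the methoxycarbonyl group and N9 is a bare terminal nitrogen. C5 carries the carbonate oxygen and C1 is a methylene end. The two ends can meet the two carbons in two ways, and the drawing has to be read twice. In one pairing N6-C5 and N9-C1 form: `COC(=O)[N:6]=[N+:7]=[N-:9].COC(=O)O[CH:5]=[CH2:1]>>COC(=O)O[C@@H:5]1[N:6](C(=O)OC)[N:7]=[N:9][CH2:1]1`. This is the substituted carbon at substituted nitrogen path. In the other N6-C1 and N9-C5 form: `COC(=O)[N:6]=[N+:7]=[N-:9].COC(=O)O[CH:5]=[CH2:1]>>COC(=O)O[C@H:5]1[N:9]=[N:7][N:6](C(=O)OC)[CH2:1]1`. This is the substituted carbon at terminal nitrogen path. Each product is a ring of five atoms, C1, C5, N6, N7 and N9, and the same groups stand on both rings. In one ring C5 is bonded to N6; in the other C5 is bonded to N9.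

By bond order is meant the Wiberg bond order in the IAO basis, by charge the IAO charge, at B3LYP-D3(BJ)/def2-SVP.

A sceptic wants several things settled, one at a time. What do the two forming bonds measure at each transition state? How high is each barrier? And when the two transition states are set side by side, where do their charges differ?

Take the pairing of N6 with C5. Its transition state holds the reacting atoms in a ring of five atoms, and the optimised structure has lengths of 2.20 Å for N6-C5 and 2.08 Å for N9-C1 at the transition state of the substituted carbon at substituted nitrogen path. The pairing of N6 with C1 also has a ring of five reacting atoms, and here the calculation has lengths of 2.10 Å for N6-C1 and 2.17 Å for N9-C5 at the transition state of the substituted carbon at terminal nitrogen path. Are these two bonds in balance? N6-C1 and N9-C5 are about equally far along at the transition state of the substituted carbon at terminal nitrogen path. How far from the starting molecules do the two transition states stand? The transition state is early in both paths.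

Heights are the next thing to know. Now the energies: here the level is ωB97M-V/def2-TZVP//B3LYP-D3(BJ)/def2-SVP in the gas phase, energies are told in electronic energy and a barrier is measured from the separated molecules, save where something else is named. Both paths start from the same two molecules. How high does each barrier stand? In the calculation, from the substituted carbon at terminal nitrogen path to the substituted carbon at substituted nitrogen path the barrier in electronic energy above the separated molecules at ωB97M-V/def2-TZVP//B3LYP-D3(BJ)/def2-SVP in the gas phase goes down by 3.3 kcal/mol, from 23.3 kcal/mol to 20.0 kcal/mol. Of the two pairings, the substituted carbon at substituted nitrogen path is favoured over the substituted carbon at terminal nitrogen path, of the paths computed.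

A careful reader then asks about the end points of the two paths. Next come the two rings themselves: the reaction energy in electronic energy between the separate, relaxed molecules of the two sides at ωB97M-V/def2-TZVP//B3LYP-D3(BJ)/def2-SVP in the gas phase on the substituted carbon at terminal nitrogen path, -30.6 kcal/mol, is higher than that on the substituted carbon at substituted nitrogen path, -33.4 kcal/mol. And what do the energies at the level used for the geometries show? The barrier in electronic energy above the separated molecules at B3LYP-D3(BJ)/def2-SVP in the gas phase on the substituted carbon at terminal nitrogen path, 16.0 kcal/mol, is higher than that on the substituted carbon at substituted nitrogen path, 12.2 kcal/mol.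

That leaves the transition states themselves. What has to be compared is the charge, atom by atom, on the four atoms that carry the new bonds. Begin with the carbons. The pairing of N6 with C5 carries 0.11 e on C5 at the transition state of the substituted carbon at substituted nitrogen path and -0.32 e on C1. The pairing of N6 with C1 carries 0.03 e on C5 at the transition state of the substituted carbon at terminal nitrogen path and -0.26 e on C1. Then the nitrogen ends. For N9, the charge on N9 at the transition state of the substituted carbon at terminal nitrogen path, -0.14 e, is more negative than that at the transition state of the substituted carbon at substituted nitrogen path, -0.11 e. For N6, the charge on N6 at the transition state of the substituted carbon at substituted nitrogen path, -0.25 e, is more negative than that at the transition state of the substituted carbon at terminal nitrogen path, -0.20 e.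

Does the charge on N6 at the transition state go along with the barrier in this pair?

In this pair the lower barrier in electronic energy above the separated molecules at ωB97M-V/def2-TZVP//B3LYP-D3(BJ)/def2-SVP in the gas phase goes with the more negative charge on N6 at the transition state.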